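Start with what is drawn. The diene `[CH2:8]=[CH:3]/[CH:2]=[CH:6]/Cl` carries a chlorine on one end carbon, C6, while the other end, C8, is a plain methylene. Its partner `O=C1C=CC(=O)[C:4](F)=[CH:1]1` is a six-membered ring with two carbonyl groups. One of its ring double bonds, C4-C1, bears a fluorine on C4 and a hydrogen on C1, and each of these two carbons sits next to a carbonyl carbon.

The product `O=C1C=CC(=O)[C@:4]2(F)[CH2:8][CH:3]=[CH:2][C@H:6](Cl)[C@H:1]12` tells which bonds are made. C8-C4 forms and C6-C1 forms, so the methylene end joins the carbon with the fluorine and the chlorine-bearing end joins C1. Inside the old diene, C8-C3 drops to a single bond, C2-C6 drops to a single bond, and C3-C2 rises to a double bond. C4-C1 drops to a single bond as well. At the saddle point the reacting atoms form a ring of six atoms, and the approach is endo.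

The saddle point and the minima on both sides were optimised at B3LYP-D3(BJ)/def2-SVP; every other level named below is a single point on those structures. How high is the barrier at the geometry's own level, and what do the other levels make of the same step? A word on conventions before any energy: unless something else is named, an energy here is an electronic energy at B3LYP-D3(BJ)/def2-SVP in the gas phase, and a barrier is counted from the separated molecules.

For the climb, the optimisation level returns a barrier of 9.5 kcal/mol in electronic energy above the separated molecules at B3LYP-D3(BJ)/def2-SVP in the gas phase. The product side comes out with a -43.6 kcal/mol reaction energy in electronic energy between the separate, relaxed molecules of the two sides at B3LYP-D3(BJ)/def2-SVP in the gas phase.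

Keeping that name and changing only the basis set, the calculation gives a barrier of 14.2 kcal/mol in electronic energy above the separated molecules at B3LYP-D3(BJ)/def2-TZVP//B3LYP-D3(BJ)/def2-SVP in the gas phase. Put as a shift, going from B3LYP-D3(BJ)/def2-SVP to B3LYP-D3(BJ)/def2-TZVP//B3LYP-D3(BJ)/def2-SVP, in electronic energy in the gas phase, raises the barrier, counted from the separated molecules, by 4.6 kcal/mol. The reaction energy is then a -34.2 kcal/mol reaction energy in electronic energy between the separate, relaxed molecules of the two sides at B3LYP-D3(BJ)/def2-TZVP//B3LYP-D3(BJ)/def2-SVP in the gas phase.

What happens with the next level in the list? It yields a barrier of 23.4 kcal/mol in electronic energy above the separated molecules at B3LYP/6-31G(d)//B3LYP-D3(BJ)/def2-SVP in the gas phase. Against the starting point, going from B3LYP-D3(BJ)/def2-SVP to B3LYP/6-31G(d)//B3LYP-D3(BJ)/def2-SVP, in electronic energy in the gas phase, raises the barrier, counted from the separated molecules, by 13.8 kcal/mol.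

Two further levels remain. One of them has a barrier of 12.6 kcal/mol in electronic energy above the separated molecules at M06-2X/6-31G(d)//B3LYP-D3(BJ)/def2-SVP in the gas phase, and going from B3LYP-D3(BJ)/def2-SVP to M06-2X/6-31G(d)//B3LYP-D3(BJ)/def2-SVP, in electronic energy in the gas phase, raises the barrier, counted from the separated molecules, by 3.0 kcal/mol. For the other, going from B3LYP-D3(BJ)/def2-SVP to ωB97M-V/def2-TZVP//B3LYP-D3(BJ)/def2-SVP, in electronic energy in the gas phase, raises the barrier, counted from the separated molecules, by 7.0 kcal/mol. Outside that comparison, for steps of this kind the more reliable ωB97M-V/def2-TZVP puts the reaction energy about 10 kcal/mol lower than B3LYP-D3(BJ)/def2-TZVP does, which would make it about -44 kcal/mol for this step. ωB97M-V/def2-TZVP also gives this step a barrier of 16.5 kcal/mol.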